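`CC(C)O[C@H:1]([CH2:8][CH:5]=[CH2:3])[CH:6]=[CH2:4]>>CC(C)O/[CH:1]=[CH:6]\[CH2:4][CH2:3][CH:5]=[CH2:8]`

`c1ccc(O[C@@H:1]([CH2:8][CH:5]=[CH2:3])[CH:6]=[CH2:4])cc1>>c1ccc(O/[CH:1]=[CH:6]\[CH2:4][CH2:3][CH:5]=[CH2:8])cc1`

The pair shown is made of two reactions of a single class: each time, from left to right as drawn, a Cope rearrangement.

Both reactions rework the same six carbons in the same way. On the left-hand side of the isopropoxy member and of the phenoxy member stands an open-chain ether with a branch point at C1. That carbon carries the oxygen, one hydrogen and two carbon arms: a vinyl arm, in which C6 is double-bonded to C4, and an allyl arm, in which C8 is joined to C5 and C5 is double-bonded to C3. On the right-hand side of each stands an unbranched enol ether, a chain that runs from C1 through C6, C4, C3 and C5 to C8. The new bond is C3-C4, and C8-C1 is lost. C3-C5 drops to a single bond, and so does C6-C4. C5-C8 rises to a double bond, and so does C1-C6. One group differs between the two reactions: the isopropoxy group in the one member, the phenoxy group in the other. It sits on C1 on both sides, directly on an atom whose bonds change. On the left-hand side that atom holds C8-C1, and on the right-hand side it is a carbon of the double bond C1-C6.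

Neither the kind of energy nor the level changes: each number is an electronic reaction energy at B3LYP-D3(BJ)/def2-SVP; lower means further towards the negative; at 1.0 kcal/mol or less apart, two reaction energies are too close to call; for both members the reaction energy is taken between the reactant and the product, each at its lowest located minimum, right-hand side less left-hand side; reactants and products keep their gas-phase structures, and the solvent model is applied to these in a single-point calculation. The isopropoxy member's reaction energy in the gas phase amounts to -4.8 kcal/mol, the phenoxy member's to -3.9 kcal/mol: too close to call, the difference being 0.9 kcal/mol. The isopropoxy member has a reaction energy of -5.0 kcal/mol in a conductor-like polarizable continuum model of acetonitrile, the phenoxy member one of -3.3 kcal/mol, so that the isopropoxy member lies 1.7 kcal/mol lower. The difference, the phenoxy member's reaction energy less the isopropoxy member's, is itself a reaction energy: that of a formal exchange, the phenoxy member's reaction run forwards and the isopropoxy member's run backwards. The shifts from the gas phase to the conductor-like model of acetonitrile are -0.2 kcal/mol (the isopropoxy member) and +0.6 kcal/mol (the phenoxy member); the difference reads +0.9 kcal/mol in the gas phase and +1.7 kcal/mol in the conductor-like model of acetonitrile and so changes by 0.8 kcal/mol. Within the class (218 counted pairs from 172 reactions), the median sizes are 0.3 kcal/mol for the shift of a reaction energy and 0.3 kcal/mol for the change of a difference; in eight pairs out of ten the change stays at 0.7 kcal/mol or less; a lower member can be named in the gas phase in 157 pairs: in the conductor-like model of acetonitrile the same member is lower in 147, the other in none, and the call is too close in 10; this pair is one of the pairs counted for the class. If a further pair from the class is to be judged, the difference in the conductor-like model of acetonitrile can be put equal to the one in the gas phase, a rule that is off by 0.7 kcal/mol or less eight times out of ten; the lower member stays the lower in 147 of 157 pairs that can be ranked; for a single reaction energy the median shift, 0.3 kcal/mol, is not above the 0.3 kcal/mol by which a difference changes; agreement between the two settings is counted; the accuracy of the continuum model is a separate matter. This pair: a change of 0.8 kcal/mol in the difference, outside the 0.7 kcal/mol that covers eight pairs in ten; the call is too close in the gas phase; in the conductor-like model of acetonitrile the lower reaction energy belongs to the isopropoxy member.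

How often such an estimate holds was counted on some computed cases of the class; for further cases it may hold less often.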